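`C[C:4]#[N+:3][C-:2](c1ccc(C(F)(F)F)cc1)[CH:8]=[CH2:6]`

Which bonds have to be made and broken between C4, N3, C2, C8 and C6 in `C[C:4]#[N+:3][C-:2](c1ccc(C(F)(F)F)cc1)[CH:8]=[CH2:6]>>C[C:4]1=[N:3][C:2](c2ccc(C(F)(F)F)cc2)=[CH:8][CH2:6]1`, and how high is the barrier of this step?

As drawn, from left to right, this step is a 1,5-electrocyclisation of a C-vinyl nitrile ylide.

One bond has to be made, C4-C6, and none has to be broken outright: every other change among these atoms is a change of bond order. The reactant `[CH2:6]=[CH:8][C-:2]([N+:3]#[C:4]C)c1ccc(C(F)(F)F)cc1` holds the five reacting atoms in an open chain, with a formal plus charge on N3 and a formal minus charge on C2. C4 is the nitrile carbon, triple-bonded to N3, and it bears a methyl group. N3 carries nothing beyond its two neighbours, C4 and C2. C2 is the formally anionic carbon; it bears a phenyl ring with a trifluoromethyl group at the para position, and a single bond joins it to C8. C8 has one hydrogen and is double-bonded to C6, the methylene end of the vinyl group, which has two hydrogens. C4-C6 forms between the two ends of the chain, the nitrile carbon and the methylene end. C4-N3 drops to a double bond, C2-C8 rises to a double bond, and C8-C6 drops to a single bond. The product `C[C:4]1=[N:3][C:2](c2ccc(C(F)(F)F)cc2)=[CH:8][CH2:6]1` carries no formal charges and has a new five-membered ring of four carbons and one nitrogen, in which C6 is a methylene between C4 and C8.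

Geometries from B3LYP-D3(BJ)/def2-SVP; on them electronic energies in the gas phase, barriers from the reactant at its lowest located minimum. The barrier of this step: 11.5 kcal/mol at B3LYP-D3(BJ)/def2-SVP; 10.8 kcal/mol at B3LYP-D3(BJ)/def2-TZVP; the move, -0.7 kcal/mol. Among the 66 steps of its class computed alike the median move is -0.7 kcal/mol; between -1.2 kcal/mol and -0.5 kcal/mol lie eight of ten: this step lies inside that span. In eight of ten or more of these steps the class's median, added to the barrier at B3LYP-D3(BJ)/def2-SVP, gave the barrier at B3LYP-D3(BJ)/def2-TZVP to within 0.5 kcal/mol: on a next step of the class computed alike allow for that much. For this step too the sum came within the allowance: 10.8 kcal/mol, 0.0 kcal/mol from its barrier at B3LYP-D3(BJ)/def2-TZVP; with nothing added the two barriers lie 0.7 kcal/mol apart; this step is one of the 66 steps counted.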